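`C/[N:5]=[C:7](c1ccoc1)/[CH:9]=[C:3](/C)[O:1][C:2](C)=O`

The bonds to make and to break, N5-C2 and O1-C2, stand in this drawing: `C/[N:5]=[C:7](c1ccoc1)/[CH:9]=[C:3](/C)[O:1][C:2](C)=O>>C[N:5](/[C:7](c1ccoc1)=[CH:9]\[C:3](C)=[O:1])[C:2](C)=O`. The step drawn here, read from left to right, is a 1,5-shift of an acyl group from oxygen to nitrogen.

The left-hand molecule, `C/[N:5]=[C:7](/[CH:9]=[C:3](/C)[O:1][C:2](C)=O)c1ccoc1`, is an imine and an enol ester in one chain. The nitrogen N5 carries a methyl group and is double-bonded to C7. C7 bears no hydrogen: its other two partners are C9 and a furan ring, attached through a ring carbon that is one atom removed from the ring oxygen. C9 bears one hydrogen and is double-bonded to C3. C3 carries a methyl group and the ester oxygen O1. O1 is joined to C2, the carbonyl carbon of an acetyl group, and C2 bears a methyl group and a doubly bonded oxygen of its own. The atoms N5, C7, C9, C3 and O1 form the chain that links the two ends of the shift.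

The right-hand molecule, `C[C:3](=[O:1])/[CH:9]=[C:7](/c1ccoc1)[N:5](C)[C:2](C)=O`, is a ketone and an amide in one chain. N5 is now an amide nitrogen with three single bonds, to C2, to C7 and to its methyl group. Along the chain, N5-C7 drops to a single bond, C7-C9 rises to a double bond, C9-C3 drops to a single bond and C3-O1 rises to a double bond. O1 is the ketone oxygen, and C3 is a carbonyl carbon that bears a methyl group and C9.

Both levels are run on one set of geometries, from B3LYP-D3(BJ)/def2-SVP; each reaction energy is taken between the reactant and the product, each at its lowest located minimum; the comparison is of electronic energies in the gas phase. For this step the calculation gives a reaction energy of -12.8 kcal/mol at B3LYP-D3(BJ)/def2-SVP and of -11.3 kcal/mol at B3LYP-D3(BJ)/def2-TZVP; the shift is +1.5 kcal/mol. For this class (156 counted steps), the shift has a median of +1.5 kcal/mol, eight of ten from +0.6 kcal/mol to +2.4 kcal/mol; this step, one of those counted, lies inside that span. On a further step of the class, add 1.5 kcal/mol to its reaction energy at B3LYP-D3(BJ)/def2-SVP to estimate the one at B3LYP-D3(BJ)/def2-TZVP, usually to within 0.9 kcal/mol (how far that span reaches from its median); what the margin covers is the shift's spread among the counted steps, not the error of either level. On this step -12.8 kcal/mol plus 1.5 kcal/mol gives -11.3 kcal/mol, which is the value computed at B3LYP-D3(BJ)/def2-TZVP to the tenth.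

How often such an estimate holds was counted on some computed cases of the class; for further cases it may hold less often.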